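In `C[CH:6]=[CH2:3].FC(F)(F)c1cccc([C:1](=[O:10])[O:8][OH:2])c1>>C[C@@H:6]1[CH2:3][O:2]1.FC(F)(F)c1cccc([C:1]([OH:10])=[O:8])c1`, a methyl group sits on C6 of the alkene, C3 is a methylene end, and the peroxy oxygen O2 carries H2 and is bonded to O8, which stands on the carbonyl carbon C1. As drawn, from left to right, this step is an epoxidation of an alkene by a peracid (the Prilezhaev reaction). The alkene is propene, with its double bond between C3 and C6. The peracid is a benzene ring with two substituents meta to each other: the trifluoromethyl group and the peroxycarboxyl group, in which C1 bears O10 by a double bond and O8 by a single bond. On the right stand two molecules. One is an epoxide, a three-membered ring of two carbons and one oxygen, with the methyl group on one ring carbon. The other is a benzoic acid with the trifluoromethyl group meta to its carboxyl carbon. O2 leaves O8 and passes to the alkene carbons: C3-O2 and C6-O2 are new bonds, and O2-O8 is gone. C3-C6 drops to a single bond. In the epoxide, C6 is drawn with a defined configuration, bearing the methyl group, a hydrogen, C3 and O2. H2 leaves O2 and passes to O10: O2-H2 breaks and H2-O10 forms. O10 is now the hydroxyl oxygen of the acid, with C1-O10 drawn as a single bond, and O8-C1 rises to a double bond. The comparison is of electronic energies in the gas phase; a reaction energy is the difference between the separate, relaxed molecules of the two sides; the geometries come from B3LYP-D3(BJ)/def2-SVP and stay the same at both levels. The reaction energy of this step is -49.3 kcal/mol at B3LYP-D3(BJ)/def2-SVP, -47.0 kcal/mol at B3LYP-D3(BJ)/def2-TZVP; that is a shift of +2.3 kcal/mol. In this class, with 503 steps counted, the same change of level shifts the reaction energy by +2.8 kcal/mol in the median, by +2.3 kcal/mol to +3.4 kcal/mol in eight of ten; among those counted, this step lies at the lower end of that span. For a further step in this class, the estimate of the reaction energy at B3LYP-D3(BJ)/def2-TZVP is the value at B3LYP-D3(BJ)/def2-SVP plus 2.8 kcal/mol, with a margin of 0.6 kcal/mol, that span's farthest reach from its median; such a margin covers the move from one level to the other and says nothing of the error left at the second. Worked on this step, -49.3 kcal/mol plus 2.8 kcal/mol makes -46.5 kcal/mol; the value computed at B3LYP-D3(BJ)/def2-TZVP is -47.0 kcal/mol; the difference, 0.5 kcal/mol, is inside the margin.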